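The bonds that change are all in this step: `[Rh+2:5]<-1<-2<-3<-4(<-[cH]5[cH]1[cH]4[cH]2[cH-]53)(<-[n:6]1c([NH:1]c2ccc(F)c(Cl)c2)cc(C)nc1-c1nc(o[cH:7]1)C)[O:4]C(=[O:3])C(C)(C)C>>[Rh+2:5]<-1<-2<-3<-4<-5(<-[cH]6[cH]4[cH-]1[cH]3[cH]62)(<-[O:4]=C([OH:3])C(C)(C)C)[c:7]1c(-c2[n:6]5c([NH:1]c3ccc(c(Cl)c3)F)cc(n2)C)nc(o1)C`. By the drawing, Rh5-C7 and H7-O3 form, and C7-H7 breaks. In kind, the step is a metalation of an aromatic carbon by rhodium, with the proton passed to a bound carboxylate. Arrows in the drawing mark atoms through which ligands lend electrons to the metal, and arrows from neighbouring carbons stand for one side-on hold. Behind the energies and geometries stands a neural network potential named OrbMol v2. The ligands of Rh5 at the start include cyclopentadienyl and pivalate. The pyrimidine nitrogen N6 also holds the metal, the pivalate sits on it through O4, and O3 stands free. At the start C7 is within reach of Rh5, a contact that is not drawn. This is one step of the cycle, from a complex treated as already formed. Opening the carboxylate chelate comes before this step and is not in the barrier. The system is a singly charged cation, treated without a counterion.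

Given the structures, the kind of step and a remark on the starting form, and no number, the forecaster took the metal for a cationic, electron-poor rhodium centre, with O3 as a well-placed internal base. As C7 already touched Rh5, it judged the start pre-organised, with no ligand loss or carboxylate slippage to pay for, and the barrier only the cost of moving H7 across to O3. It looked for a low barrier: C7 was the oxazole carbon beside oxygen, its hydrogen fairly acidic, the positive charge made the metal strongly electrophilic, and pivalate was a relatively strong carboxylate base. The chelate through N6 held C7 near the metal at some cost in strain, and the forecaster set the anilino and methyl groups aside as remote. For the overall energy it weighed the new rhodium-carbon bond and the pivalic acid kept through O4 against the lost anionic oxygen donor and a start already stabilised by its contact, and it settled on a step slightly downhill, near thermoneutral. It pictured a fairly central saddle for the hydrogen transfer, with Rh5-C7 nearly formed and C7-H7 clearly stretched.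

OrbMol v2 was fitted to ωB97M-V/def2-TZVPD, and a small network taught at that level on like steps corrected the electronic energies. Electronic energies hold no zero-point energy, while a hydrogen moves in this step. Barriers count from the starting minimum, as gas-phase electronic energy. The step climbs over a barrier that comes to 7.5 kcal/mol. One initial conformer underlies the barrier. The forecast of 11.0 kcal/mol for the barrier proved 3.5 kcal/mol too high. The second minimum sits 7.0 kcal/mol below the first, and the saddle point costs 14.5 kcal/mol for the reverse step. On end minus start the forecaster gave -3.0 kcal/mol, which is 4.0 kcal/mol too high.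

The geometry follows the transfer along its path. At the outset Rh5-C7 is 2.35 Å, at the top 2.14 Å, at the finish 1.99 Å. The guess for Rh5-C7 at the saddle point, 2.19 Å, proved 0.05 Å too long. C7-H7 is 1.08 Å at the outset and 1.32 Å at the top. The guess for C7-H7 at the saddle point, 1.36 Å, ended up 0.04 Å too long. At the top H7-O3 is 1.28 Å, at the finish 0.98 Å. The angle C7-H7-O3 is 174° at the top. At the finish the pivalic acid remains on Rh5 through O4, with the former H7 now on O3, and the metal sits in a ring that runs through N6 and C7. At the outset Rh5-N6 is 2.08 Å, at the top 2.11 Å, at the finish 2.12 Å. Rh5-O4 is 2.04 Å at the outset, 2.08 Å at the top and 2.14 Å at the finish. The angle N6-Rh5-C7 runs from 78° at the top to 77° at the finish. The angle O4-Rh5-C7 is 95° at the top. H1 is the hydrogen on the anilino nitrogen, and it faces the pivalate oxygen bound to the metal. The contact H1···O4 runs from 2.1 Å at the outset to 2.1 Å at the top and to 2.6 Å at the finish.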